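`c1cncc(-[c:3]2[c:8]([O:5][CH2:4][CH:11]=[CH2:2])[cH:6]c[cH:10][cH:9]2)c1>>C1=[CH:6][C:8](=[O:5])[C@@:3](c2cccnc2)([CH2:2][CH:11]=[CH2:4])[CH:9]=[CH:10]1`

`COC[c:3]1[c:8]([O:5][CH2:4][CH:11]=[CH2:2])[cH:6]c[cH:10][cH:9]1>>COC[C@:3]1([CH2:2][CH:11]=[CH2:4])[C:8](=[O:5])[CH:6]=C[CH:10]=[CH:9]1`

The two reactions shown share their class: either one, taken from left to right as drawn, is a Claisen-type [3,3]-sigmatropic rearrangement of an allyl vinyl or allyl aryl ether, sulfide or amine.

The same labelled atoms react in the 3-pyridyl member and in the methoxymethyl member. On the left-hand side of each stands an allyl ether of a benzene ring: O5 links the ring carbon C8 to C4, the methylene end of the allyl chain; C11 is the central carbon of that chain, and C2 is its terminal carbon, joined to C11 by a double bond. C3, the ring carbon next to C8, carries the varied group. On the right-hand side of each stands a six-membered ring ketone, with C8 as the carbonyl carbon and C3 as a ring carbon with four carbon neighbours. The right-hand side has a new bond, C3-C2, and O5-C4 is lost. C8-O5 rises to a double bond, C4-C11 rises to a double bond, and C11-C2 drops to a single bond. The allyl chain is now attached to C3 through C2, with C4 as its terminal carbon. In the ring, C3-C8, C9-C3 and C8-C6 are single bonds on the right-hand side, and C10-C9 is a double bond. The one group changed is the substituent on C3: a pyridine ring, attached through one of its carbons, in the 3-pyridyl member, and a methoxymethyl group, attached through its methylene carbon, in the methoxymethyl member. On both sides it stands directly on C3, one of the atoms whose bonds change.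

The structures of reactants and products were optimised once, at B3LYP-D3(BJ)/def2-SVP, and both levels use them; right-hand side less left-hand side, taken between the reactant and the product, each at its lowest located minimum: that is either member's reaction energy; lower means more negative or less positive, and a lower member is named only where the two differ by more than 1.0 kcal/mol; neither the kind of energy nor the medium changes: each number is an electronic reaction energy in the gas phase.

The 3-pyridyl member has a reaction energy of 16.4 kcal/mol at M06-2X/def2-TZVP, the methoxymethyl member one of 12.6 kcal/mol; the difference comes to 3.8 kcal/mol, and the lower value belongs to the methoxymethyl member.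

At ωB97M-V/def2-TZVP the reaction energy of the 3-pyridyl member is 12.7 kcal/mol and that of the methoxymethyl member 9.0 kcal/mol; the difference comes to 3.7 kcal/mol, and the lower value belongs to the methoxymethyl member.

Run the methoxymethyl member's reaction forwards and the 3-pyridyl member's backwards, on paper: the energy of that exchange is the methoxymethyl member's reaction energy less the 3-pyridyl member's.

As the level changes, the 3-pyridyl member's reaction energy shifts by -3.7 kcal/mol, the methoxymethyl member's by -3.6 kcal/mol; the difference was -3.8 kcal/mol and becomes -3.7 kcal/mol: a change of 0.1 kcal/mol.

For 1,593 counted pairs from 1,624 reactions of the class, a pair's difference changes by a median of 0.3 kcal/mol, against 2.6 kcal/mol for a reaction energy alone, both as sizes; in eight pairs out of ten the change is 0.5 kcal/mol or less; ranking is possible at M06-2X/def2-TZVP for 1,137 pairs: at ωB97M-V/def2-TZVP the ranking comes out the same in 1,078, opposite in none, too close to call in 59; the pairs counted for the class include this pair.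

Looking ahead to the next pair of this class, the difference at ωB97M-V/def2-TZVP can be put equal to the one at M06-2X/def2-TZVP, a rule that is off by 0.5 kcal/mol or less eight times out of ten; of the 1,137 ranked pairs the ranking survives in 1,078; for a single reaction energy the median shift is 2.6 kcal/mol: at least twice a difference's 0.3 kcal/mol; what is measured is the change of level, not the error of either level.

Carried over unchanged, this pair's difference would be off by 0.1 kcal/mol, within the 0.5 kcal/mol allowed; at M06-2X/def2-TZVP as at ωB97M-V/def2-TZVP, the lower reaction energy belongs to the methoxymethyl member.

How often such an estimate holds was counted on some computed cases of the class; for further cases it may hold less often.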